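`C/[N:2]=[N+:4](\C)[N-:1]c1ccccc1.FC(F)[C:6]#[CH:9]`

Bonds to make: N2-C6 and N1-C9, in `C/[N:2]=[N+:4](\C)[N-:1]c1ccccc1.FC(F)[C:6]#[CH:9]>>C[N:2]1[N:4](C)[N:1](c2ccccc2)[CH:9]=[C:6]1C(F)F`. Bonds to break outright: none. N2-N4 drops to a single bond and C6-C9 drops to a double bond, while the chain N2, N4, N1 closes onto the two alkyne carbons as a ring of five atoms. Reading the groups off the drawing: N2 and N4 each carry a methyl group, N1 carries the phenyl ring, C6 carries the difluoromethyl group and C9 carries its hydrogen. The formal charges on N4 and N1 are gone in the product.

As drawn, from left to right, this step is a 1,3-dipolar cycloaddition of an azimine to an alkyne.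

Open questions for my later self. How high is the saddle point of this step? What number do I mean when I write "the barrier", given that one saddle point can be quoted in several kinds of energy? Which way does each move from one kind to the next go, and by how much? The saddle point stays the same throughout these notes; only what gets counted on it changes.

What follows is electronic energy at ωB97M-V/def2-TZVP on geometries from B3LYP-D3(BJ)/def2-SVP in the gas phase wherever nothing else is named, with each barrier counted from the separated molecules.

The saddle point of this step has a barrier in electronic energy above the separated molecules at ωB97M-V/def2-TZVP//B3LYP-D3(BJ)/def2-SVP in the gas phase that comes to 9.2 kcal/mol.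

Zero-point energy is the vibrational energy that a molecule retains in its lowest vibrational state. With that term included, the step has a barrier in electronic energy with zero-point energy above the separated molecules at ωB97M-V/def2-TZVP//B3LYP-D3(BJ)/def2-SVP in the gas phase that comes to 10.3 kcal/mol.

Thermal terms come next, and the step has a barrier in enthalpy above the separated molecules at ωB97M-V/def2-TZVP//B3LYP-D3(BJ)/def2-SVP in the gas phase that comes to 9.9 kcal/mol. As for the shift itself, going from electronic energy to enthalpy at B3LYP-D3(BJ)/def2-SVP in the gas phase moves the barrier, counted from the separated molecules, by 0.7 kcal/mol, which counts as about the same.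

Now the free energy, where the step has a barrier in free energy (harmonic, 1 atm) above the separated molecules at ωB97M-V/def2-TZVP//B3LYP-D3(BJ)/def2-SVP in the gas phase that comes to 22.8 kcal/mol. Written as a shift, going from electronic energy to free energy (harmonic, 1 atm) at B3LYP-D3(BJ)/def2-SVP in the gas phase raises the barrier, counted from the separated molecules, by 13.6 kcal/mol.

Swapping the treatment of the low modes gives a barrier in free energy (low modes after Grimme, 1 atm) above the separated molecules at ωB97M-V/def2-TZVP//B3LYP-D3(BJ)/def2-SVP in the gas phase that comes to 23.9 kcal/mol. The matching shift: going from electronic energy to free energy (low modes after Grimme, 1 atm) at B3LYP-D3(BJ)/def2-SVP in the gas phase raises the barrier, counted from the separated molecules, by 14.6 kcal/mol.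

Last comes the standard state. With the harmonic treatment, the step has a barrier in free energy (harmonic, 1 M) above the separated molecules at ωB97M-V/def2-TZVP//B3LYP-D3(BJ)/def2-SVP in the gas phase that comes to 20.9 kcal/mol. With the low modes treated as before, the step has a barrier in free energy (low modes after Grimme, 1 M) above the separated molecules at ωB97M-V/def2-TZVP//B3LYP-D3(BJ)/def2-SVP in the gas phase that comes to 22.0 kcal/mol. For the harmonic case as a shift, going from electronic energy to free energy (harmonic, 1 M) at B3LYP-D3(BJ)/def2-SVP in the gas phase raises the barrier, counted from the separated molecules, by 11.7 kcal/mol. For the low-mode case, going from electronic energy to free energy (low modes after Grimme, 1 M) at B3LYP-D3(BJ)/def2-SVP in the gas phase raises the barrier, counted from the separated molecules, by 12.8 kcal/mol.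

Where does the step lead? It ends at the closed ring `CN1C(C(F)F)=CN(c2ccccc2)N1C`.

The step has a reaction energy in electronic energy between the minima at the two ends of the path at ωB97M-V/def2-TZVP//B3LYP-D3(BJ)/def2-SVP in the gas phase that comes to -54.2 kcal/mol.

The same path has a reaction energy in electronic energy between the minima at the two ends of the path at B3LYP-D3(BJ)/def2-SVP in the gas phase that comes to -52.9 kcal/mol.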